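In `C=CC[N+:9](=[CH2:6])[O-:8].C[C:1](C)=[CH2:4]>>C=CC[N:9]1[CH2:6][CH2:4][C:1](C)(C)[O:8]1`, the bonds that have to be made are C6-C4 and O8-C1, and the bonds that change without being made are C6-N9, C4-C1 and N9-O8; nothing is drawn as breaking outright. The step drawn here, read from left to right, is a 1,3-dipolar cycloaddition of a nitrone to an alkene. The nitrone is the molecule on the left. Its three-atom unit runs from the methylene carbon C6 through the nitrogen N9 to the oxygen O8, with C6 doubly bonded to N9 and N9 singly bonded to O8. N9 carries the formal positive charge and O8 the formal negative charge. C6 bears two hydrogens and no other group. N9 also bears an allyl group, joined through that group's saturated carbon; the carbon-carbon double bond at its far end carries no label and is drawn unchanged in the product. The partner on the right is isobutene, whose double bond joins C4 to C1. C4 is a bare methylene end with two hydrogens, while C1 bears two methyl groups and no hydrogen.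

Across the arrow, the methylene carbon C6 of the nitrone forms its new bond to the methylene end C4 of the alkene, and O8 forms its new bond to C1, the carbon with the two methyl groups. C6-N9 drops to a single bond, and C4-C1 drops to a single bond. N9-O8 is drawn as a single bond on both sides of the arrow. The formal charges on N9 and O8 are gone in the product, which is neutral as drawn.

The product is a saturated five-membered ring, read round as N9, C6, C4, C1, O8 and back to N9, with nitrogen and oxygen as ring neighbours. In it N9 still carries the allyl group, C6 and C4 are ring methylene groups side by side, and C1, next to O8, carries both methyl groups. At the saddle point the reacting atoms C6, C4, C1, O8 and N9 form a ring of five atoms. How far have C6-C4 and O8-C1 come at that saddle point, and where does this place the step among its like?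

How far a bond has come means the share that it has made of its change in Wiberg bond order between the path's two ends; energies are electronic, at B3LYP-D3(BJ)/def2-SVP, in the gas phase, counted from the complex of the two partners. 14.6 kcal/mol up to the saddle point, -25.0 kcal/mol from end to end of the path. The saddle point has C6-C4 at 2.17 Å (bond order 0.39) and O8-C1 at 2.20 Å (bond order 0.28). 36%: so far, on the mean, the two forming bonds have come at the saddle point; over 415 steps of the class, computed alike, the median is 39%, and the middle eight tenths run from 30% to 42%: this step lies inside that span. These steps split at their median reaction energy, -20.9 kcal/mol: the more downhill half has its saddle points at a median of 37%, the other half at 41%: in this class the bonds have come less far at the saddle points of the more downhill steps; this step is of the more downhill half. Over 87 classes computed alike the classes' saddle points lie at a median of 27% in the most downhill third of the classes, by their median reaction energies (-107.9 kcal/mol to -31.5 kcal/mol), of 39% in the middle third and of 51% in the third at the uphill end (-9.5 kcal/mol to +39.7 kcal/mol); this step's class, at -20.9 kcal/mol, stands in the middle third; for related steps textbooks know this direction, the more downhill the earlier the saddle point, as the Hammond postulate. Within 9 points of the median of this step's class: there lie eight of ten or more of its steps, and so much a next step of the class has to allow for; less far the more downhill that next step is.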